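`C[N+:5](C)([CH2:1][CH:8]=[CH2:3])[O-:6]`

Two methyl groups sit on the positively charged nitrogen N5 in `C[N+:5](C)([CH2:1][CH:8]=[CH2:3])[O-:6]>>C[N:5](C)[O:6][CH2:3][CH:8]=[CH2:1]`, and the negatively charged oxygen O6 is bonded to that nitrogen. The step drawn here, read from left to right, is a [2,3]-Meisenheimer rearrangement of an allylic amine oxide. The reactant, `[CH2:3]=[CH:8][CH2:1][N+:5](C)(C)[O-:6]`, is an uncharged molecule overall, with formal charges of opposite sign on N5 and O6. Its allyl group is attached to N5 through the methylene carbon C1, and its double bond lies between the methine carbon C8 and the terminal methylene carbon C3. The product, `[CH2:1]=[CH:8][CH2:3][O:6][N:5](C)C`, is one uncharged molecule with no formal charges, and its allyl group is attached to O6 through C3. The bond C3-O6 is new on the product side, and the bond C1-N5 is gone. C3-C8 drops to a single bond. C8-C1 rises to a double bond. Hydrogen is the only substituent on the three carbons of the allyl unit, apart from the nitrogen or oxygen at its attached end. The two ends of the unit, C1 and C3, are both methylene carbons.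

A reaction energy here is the product side's energy less the reactant side's, taken between the reactant and the product, each at its lowest located minimum; the class is one in which one molecule becomes another; everything here is at B3LYP-D3(BJ)/def2-SVP in the gas phase, the geometries and harmonic frequencies too; each species counts as an ideal gas at 1 atm, 298.15 K; what is called the entropy term is minus the temperature times the change of entropy: plus where entropy is lost, minus where it is gained. This step has an electronic reaction energy of -15.4 kcal/mol; in free energy it stands at -16.9 kcal/mol: a correction of -1.5 kcal/mol. By itself the entropy term is -1.3 kcal/mol: no molecule is gained or lost, so almost none of the free motion becomes vibration, or vibration free motion; zero-point energy and thermal enthalpy make up the other -0.2 kcal/mol of the correction. Over all 17,607 computed steps in which one molecule becomes another, whatever their class, none larger than 26 non-hydrogen atoms, the corrections have their median at +0.1 kcal/mol; -1.6 kcal/mol to +3.1 kcal/mol holds four in five; for a step whose class is not counted, that gives the rule by the count of molecules: the electronic reaction energy as it stands, margin 3.0 kcal/mol. -1.8 kcal/mol is the median correction of 91 counted steps of this one class; four in five of them lie from -2.5 kcal/mol to -1.0 kcal/mol; the step told here stands inside that range. The class's own rule puts the reaction energy in free energy of a further step of the class at its electronic reaction energy less 1.8 kcal/mol, margin 0.8 kcal/mol (how far that range reaches from its median: at least four in five of the counted steps stay within that margin); a margin here is on the correction alone, not on the reaction energy's own accuracy. On this step the rule by the count of molecules adds nothing: -15.4 kcal/mol against -16.9 kcal/mol computed, 1.5 kcal/mol apart, inside the count's margin of 3.0 kcal/mol. The class's rule, worked likewise: -15.4 kcal/mol less 1.8 kcal/mol gives -17.2 kcal/mol, and that lies 0.3 kcal/mol from the computed -16.9 kcal/mol, inside the class's margin of 0.8 kcal/mol; on this step the class's rule is the closer of the two.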